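`COC(=O)[C@:3]12[C@H](SC)[C@@H](C)[C@H:9]([CH:2]=[CH:7]1)[O:8][C:6]2=O`

Let us look at the board before anything else. C3 is a bridgehead with no hydrogen: it carries the ester group and the lactone carbonyl carbon C6, and its saturated neighbour carries the methylthio group. C9, the other bridgehead, carries one hydrogen and the ring oxygen O8, and its saturated neighbour carries a methyl group. The alkene carbons C7 and C2 form the third link between the bridgeheads.

We write the step out: `COC(=O)[C@:3]12[C@H](SC)[C@@H](C)[C@H:9]([CH:2]=[CH:7]1)[O:8][C:6]2=O>>COC(=O)[C:3]1=[CH:7][CH:2]=[CH:9][C@H](C)[C@H]1SC.O=[C:6]=[O:8]`. As drawn, from left to right, this step is a retro-Diels-Alder loss of carbon dioxide from the bicyclic adduct of a 2-pyrone and an alkene. Reading the two sides, we see C3-C6 and C9-O8 break. C3-C7 and C2-C9 rise to double bonds, C7-C2 drops to a single bond, and O8-C6 rises to a double bond in carbon dioxide. We want to know how high the climb is and where it ends.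

The forecaster reasoned that the carbonyl at C6 should make C3-C6 easy to loosen. It reasoned that the ester group on C3 should delocalize a developing radical or charge there and lower the barrier. The forecaster expected the reaction to be clearly downhill in electronic energy. It reasoned that a very stable linear carbon dioxide, a conjugated diene with its ester and the release of the bicyclic framework should all help. It thought that the sigma bonds lost against the pi bonds gained should temper that.

Now we need energies, and the level is ωB97M-V/def2-TZVP//B3LYP-D3(BJ)/def2-SVP in the gas phase and the energies are given in electronic energy, unless something else is named; a barrier is counted from the reactant at its lowest located minimum. The calculation gives a barrier of 36.4 kcal/mol in electronic energy above the reactant at its lowest located minimum at ωB97M-V/def2-TZVP//B3LYP-D3(BJ)/def2-SVP in the gas phase. The blind forecast of 29.0 kcal/mol for the barrier in electronic energy above the reactant at its lowest located minimum at ωB97M-V/def2-TZVP//B3LYP-D3(BJ)/def2-SVP in the gas phase was 7.4 kcal/mol too low.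

We now go through the kinds of energy. Zero-point energy is the vibrational energy that a molecule keeps even in its lowest state. With that term we write down a barrier of 33.9 kcal/mol in electronic energy with zero-point energy above the reactant at its lowest located minimum at ωB97M-V/def2-TZVP//B3LYP-D3(BJ)/def2-SVP in the gas phase. For enthalpy we have a barrier of 34.2 kcal/mol in enthalpy above the reactant at its lowest located minimum at ωB97M-V/def2-TZVP//B3LYP-D3(BJ)/def2-SVP in the gas phase. Free energy brings a barrier of 33.6 kcal/mol in free energy (harmonic, 1 atm) above the reactant at its lowest located minimum at ωB97M-V/def2-TZVP//B3LYP-D3(BJ)/def2-SVP in the gas phase. Treating the low modes separately, we have a barrier of 33.6 kcal/mol in free energy (low modes after Grimme, 1 atm) above the reactant at its lowest located minimum at ωB97M-V/def2-TZVP//B3LYP-D3(BJ)/def2-SVP in the gas phase. The standard state comes next, and there we note a barrier of 33.6 kcal/mol in free energy (harmonic, 1 M) above the reactant at its lowest located minimum at ωB97M-V/def2-TZVP//B3LYP-D3(BJ)/def2-SVP in the gas phase. With both treatments we note a barrier of 33.6 kcal/mol in free energy (low modes after Grimme, 1 M) above the reactant at its lowest located minimum at ωB97M-V/def2-TZVP//B3LYP-D3(BJ)/def2-SVP in the gas phase.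

Now we turn to the level of theory, where keeping the structures of the saddle point and of the minima on both sides as B3LYP-D3(BJ)/def2-SVP gave them, the barrier in electronic energy above the reactant at its lowest located minimum in the gas phase is 28.9 kcal/mol at B3LYP-D3(BJ)/def2-SVP, 28.6 kcal/mol at B3LYP-D3(BJ)/6-31G(d), 36.3 kcal/mol at ωB97X-D/def2-SVP and 36.4 kcal/mol at ωB97M-V/def2-TZVP. Going from B3LYP-D3(BJ)/def2-SVP to B3LYP-D3(BJ)/6-31G(d)//B3LYP-D3(BJ)/def2-SVP, in electronic energy in the gas phase, moves the barrier, counted from the reactant at its lowest located minimum, by 0.3 kcal/mol, which counts as about the same. Going from B3LYP-D3(BJ)/def2-SVP to ωB97X-D/def2-SVP//B3LYP-D3(BJ)/def2-SVP, in electronic energy in the gas phase, raises the barrier, counted from the reactant at its lowest located minimum, by 7.4 kcal/mol.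

One last variation remains. Going from the gas phase to a conductor-like polarizable continuum model of acetonitrile at B3LYP-D3(BJ)/def2-SVP, in electronic energy, lowers the barrier, counted from the reactant at its lowest located minimum, by 1.2 kcal/mol, and going from the gas phase to the SMD (solvation model based on density) continuum model of acetonitrile at B3LYP-D3(BJ)/def2-SVP, in electronic energy, moves the barrier, counted from the reactant at its lowest located minimum, by 0.7 kcal/mol, which counts as about the same. Going from the gas phase to a conductor-like polarizable continuum model of toluene at B3LYP-D3(BJ)/def2-SVP, in electronic energy, moves the barrier, counted from the reactant at its lowest located minimum, by 0.6 kcal/mol, which counts as about the same, and going from the gas phase to the SMD (solvation model based on density) continuum model of toluene at B3LYP-D3(BJ)/def2-SVP, in electronic energy, moves the barrier, counted from the reactant at its lowest located minimum, by 0.2 kcal/mol, which counts as about the same.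

That leaves the far end of the step. We record a reaction energy in electronic energy between the minima at the two ends of the path at ωB97M-V/def2-TZVP//B3LYP-D3(BJ)/def2-SVP in the gas phase that comes to -9.2 kcal/mol. We note a reaction energy in electronic energy between the minima at the two ends of the path at B3LYP-D3(BJ)/def2-SVP in the gas phase that comes to -14.6 kcal/mol. We find a reaction energy in electronic energy between the separate, relaxed molecules of the two sides at ωB97M-V/def2-TZVP//B3LYP-D3(BJ)/def2-SVP in the gas phase that comes to -7.2 kcal/mol. The blind forecast of -18.0 kcal/mol for the reaction energy in electronic energy between the separate, relaxed molecules of the two sides at ωB97M-V/def2-TZVP//B3LYP-D3(BJ)/def2-SVP in the gas phase was 10.8 kcal/mol too low.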